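`COc1ccccc1[CH2:1][CH2:7][S@@:3](C)=[O:2]>>COc1ccccc1[CH:1]=[CH2:7].C[S:3][OH:2]`

`COC(=O)c1ccc([CH2:1][CH2:7][S@:3](C)=[O:2])cc1>>COC(=O)c1ccc([CH:1]=[CH2:7])cc1.C[S:3][OH:2]`

Read from left to right, both reactions drawn here are of one class: each is a sulfoxide syn elimination.

Common to both reactions is the reacting core: an aromatic ring carries the benzylic carbon C1, C1 is bonded to the methylene carbon C7, and C7 is bonded to the sulfur S3, which also holds a methyl group and the oxygen O2. Each reactant is an arylethyl methyl sulfoxide. H1 is one of the two hydrogens on C1. As drawn, H1-C1 breaks and H1-O2 forms, which carries that hydrogen from carbon to oxygen. In the same step C7-S3 breaks, C1-C7 rises to a double bond and S3-O2 drops to a single bond. No bond of the aromatic ring changes as drawn, and the methyl group stays on S3. The one group that differs is the aryl group on C1, and C1 is itself a reacting atom. In the 2-methoxyphenyl member, a methoxy group stands on the ring carbon next to the one that holds C1. In the 4-(methoxycarbonyl)phenyl member, a methyl ester group stands para to that ring carbon. Neither substituent sits on a reacting atom; each is linked to C1 through the ring. Each reaction gives two products. One is a styrene whose vinyl group consists of C1 and C7, with the ring substituent in its original place. The other, common to both, is methanesulfenic acid, in which S3 keeps its methyl group and O2 carries the former H1.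

Two barriers that lie 1.0 kcal/mol or less apart count as too close to call; every barrier below is an electronic energy in the gas phase; the two barriers have the same kind of zero: the reactant at its lowest located minimum; one set of geometries, from B3LYP-D3(BJ)/def2-SVP, serves both levels. For the 2-methoxyphenyl member the barrier at B3LYP-D3(BJ)/def2-SVP is 25.2 kcal/mol, for the 4-(methoxycarbonyl)phenyl member it is 22.8 kcal/mol: the two lie 2.4 kcal/mol apart, and the 4-(methoxycarbonyl)phenyl member has the lower barrier. The 2-methoxyphenyl member comes to a barrier of 31.5 kcal/mol at B3LYP-D3(BJ)/def2-TZVP, the 4-(methoxycarbonyl)phenyl member to one of 28.9 kcal/mol: the 4-(methoxycarbonyl)phenyl member has the lower barrier, by 2.6 kcal/mol. With the change of level the 2-methoxyphenyl member's barrier moves by +6.3 kcal/mol and the 4-(methoxycarbonyl)phenyl member's by +6.1 kcal/mol; the 4-(methoxycarbonyl)phenyl member's barrier less the 2-methoxyphenyl member's makes a gap of -2.4 kcal/mol before the change and of -2.6 kcal/mol after, a move of 0.2 kcal/mol. Across 74 counted pairs of 69 reactions in this class, 6.2 kcal/mol is the median size of a barrier's move and 0.7 kcal/mol that of a gap's; eight of ten gaps move by 1.5 kcal/mol or less; the order that is called at B3LYP-D3(BJ)/def2-SVP, in 59 pairs, stands at B3LYP-D3(BJ)/def2-TZVP in 54, is turned round in none and is too close to call in 5; this pair is among those counted. Turning to a further pair of the class, what the gap is at B3LYP-D3(BJ)/def2-SVP serves as the estimate at B3LYP-D3(BJ)/def2-TZVP, and eight of ten stay within 1.5 kcal/mol of that; the barriers themselves move at least twice as far: 6.2 kcal/mol in the median against 0.7 kcal/mol; how true either level is lies outside these numbers. With 0.2 kcal/mol, the move of this pair's gap lies within the allowance of 1.5 kcal/mol; the pair's order holds: the 4-(methoxycarbonyl)phenyl member has the lower barrier at B3LYP-D3(BJ)/def2-SVP and at B3LYP-D3(BJ)/def2-TZVP.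

How often such an estimate holds was counted on some computed cases of the class; for further cases it may hold less often.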